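Start with what the forecaster could see: the two structures, the bonds that change and what was asked. It saw no number of the calculation. You now get the same view, so look at the reaction as drawn: `O=c1o[cH:2][cH:6][cH:3][cH:4]1.CC(=O)/[CH:8]=[CH:9]/Cl>>CC(=O)[C@@H:8]1[C@@H:2]2OC(=O)[C@@H:4]([CH:3]=[CH:6]2)[C@H:9]1Cl`. As drawn, from left to right, this step is a Diels-Alder reaction of a 2-pyrone with an alkene. To fix the names, partner A is `O=c1[cH:4][cH:3][cH:6][cH:2]o1`, which bears C2, C3, C4 and C6, and partner B is `CC(=O)/[CH:8]=[CH:9]/Cl`, which bears C8 and C9.

Read the drawing atom by atom. C2 stands next to the ring oxygen, and C4 stands next to the ring carbonyl carbon. C8 bears the acetyl group and C9 bears the chlorine. Which bonds does the drawing demand? Two bonds must form, C2-C8 and C4-C9. In the ring, C3-C6 rises to a double bond, while C4-C3 and C6-C2 each drop to a single bond. C9-C8 drops to a single bond as well.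

What would you reason from that? The forecaster mistakenly reasoned that the ring oxygen, by donating into the ring, would make C2 the more nucleophilic end, and that C4 would be the poorer donor beside the carbonyl, when in fact that donation makes C4 the more nucleophilic end. It reasoned that the acetyl group would make C9 the more electrophilic carbon and leave C8 less so. The forecaster concluded that neither pairing would dominate, and that C2-C8 should still be somewhat more advanced than C4-C9. The forecaster assumed that the ring would have to give up its partial delocalization, which should push the barrier up. It thought that the activated partner B and dispersion between the flat partners would pull the barrier down. The forecaster expected a central transition state, roughly midway between the complex and the product. The forecaster guessed a figure for the barrier above the complex and a length for each forming bond.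

Keep those guesses in mind, and now open the calculation, one question at a time. How long are the forming bonds at the saddle point? The optimised structure has C4-C9 at 2.19 Å at the transition state. The forecast of 2.32 Å for C4-C9 is 0.13 Å longer than the calculated value and counts as a hit. The same structure has C2-C8 at 2.15 Å. The forecast of 2.18 Å for C2-C8 is 0.03 Å longer than the calculated value and counts as a hit. For scale, the path ends with C4-C9 at 1.55 Å at the product end of the path and C2-C8 at 1.54 Å.

How far have the bonds come in electronic terms? You need one convention here: the bond orders are of Wiberg's kind, in the IAO basis. The saddle point carries a C4-C9 bond order of 0.40 at the transition state and a C2-C8 bond order of 0.40. Inside the ring you read a C3-C6 bond order of 1.52, a C4-C3 bond order of 1.32 and a C6-C2 bond order of 1.32. On partner B the calculation has a C9-C8 bond order of 1.38. On average the two forming bonds stand at 42% of their change in bond order. And the look of the transition state? The blind forecast that the transition state would be central holds: the saddle point is central.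

Now turn to the energies. For these, unless something else is named, an energy here is an electronic energy at B3LYP-D3(BJ)/def2-SVP in the gas phase and a barrier is counted from the complex of the two partners. What does it cost to bend each partner into shape? The electronic distortion energy of partner A at B3LYP-D3(BJ)/def2-SVP in the gas phase, 23.6 kcal/mol, is larger than that of partner B, 16.2 kcal/mol. Against that cost stands an electronic interaction energy of -23.5 kcal/mol between the two distorted partners at the transition state at B3LYP-D3(BJ)/def2-SVP in the gas phase. At the far end of the path you meet a reaction energy of -12.2 kcal/mol at B3LYP-D3(BJ)/def2-SVP in the gas phase, in electronic energy, between the minima at the two ends of the path.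

That leaves the question you have been waiting for: how high is the climb? It comes out as a 26.7 kcal/mol barrier at B3LYP-D3(BJ)/def2-SVP in the gas phase, in electronic energy, above the complex of the two partners. The blind forecast of 20.0 kcal/mol for the barrier in electronic energy above the complex of the two partners at B3LYP-D3(BJ)/def2-SVP in the gas phase lies 6.7 kcal/mol under the calculated value. On the same geometries the more reliable ωB97M-V/def2-TZVP gives this step a reaction energy of -19.6 kcal/mol.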